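`[BH3-:1][NH3+:4].FC(F)[C:9](C1CCCC1)=[O:5]>>[BH2:1][NH2:4].FC(F)[C@H:9](C1CCCC1)[OH:5]`

`[BH3-:1][NH3+:4].COc1cccc([C:9](C(F)F)=[O:5])c1>>[BH2:1][NH2:4].COc1cccc([C@H:9](C(F)F)[OH:5])c1`

The two reactions shown share their class: either one, taken from left to right as drawn, is a transfer of two hydrogens from an amine borane to a carbonyl group.

Same in both the cyclopentyl member and the 3-methoxyphenyl member: the amine borane on the left-hand side, with three hydrogens on B1, three on N4, and formal charges on those two atoms. Same again on the right-hand side: the uncharged boron-nitrogen molecule, with two hydrogens on B1 and two on N4. The other molecule on the left-hand side is a ketone: C9 carries O5 through a double bond, plus a difluoromethyl group and the group that varies. On the right-hand side that molecule is an alcohol, with a hydroxyl group at O5 and a hydrogen on C9. Two bonds form in each reaction: H4-O5 and H1-C9. Two bonds break: H4-N4 and B1-H1. C9-O5 drops to a single bond.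

The changed group is the one on C9. The cyclopentyl member has a saturated ring of five carbons there. The 3-methoxyphenyl member has a benzene ring there, carrying a methoxy group. Either way, on both sides of the reaction, a ring carbon is bonded directly to C9, an atom whose bonds change. The methoxy group stands further off, meta to that ring carbon.

Lower means more negative or less positive, and a lower member is named only where the two differ by more than 1.0 kcal/mol; neither the kind of energy nor the level changes: each number is an electronic reaction energy at B3LYP-D3(BJ)/def2-SVP; reactants and products keep their gas-phase structures, and the solvent model is applied to these in a single-point calculation; either member's reaction energy is a difference between the separate, relaxed molecules of the two sides: right-hand side less left-hand side.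

The cyclopentyl member has a reaction energy of -24.8 kcal/mol in the gas phase, the 3-methoxyphenyl member one of -22.0 kcal/mol; the cyclopentyl member's reaction energy is the lower of the two, by 2.8 kcal/mol.

In a conductor-like polarizable continuum model of acetonitrile the reaction energy of the cyclopentyl member is -14.4 kcal/mol and that of the 3-methoxyphenyl member -12.2 kcal/mol; the difference comes to 2.2 kcal/mol, and the lower value belongs to the cyclopentyl member.

Run the 3-methoxyphenyl member's reaction forwards and the cyclopentyl member's backwards, on paper: the energy of that exchange is the 3-methoxyphenyl member's reaction energy less the cyclopentyl member's.

As the medium changes, the cyclopentyl member's reaction energy shifts by +10.4 kcal/mol, the 3-methoxyphenyl member's by +9.8 kcal/mol; the difference reads +2.8 kcal/mol in the gas phase and +2.2 kcal/mol in the conductor-like model of acetonitrile and so changes by 0.6 kcal/mol.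

For 271 pairs from 249 reactions of the class, a pair's difference changes by a median of 0.6 kcal/mol, against 10.4 kcal/mol for a reaction energy alone, both as sizes; in eight pairs out of ten the change is 1.3 kcal/mol or less; for the 198 pairs that can be ranked in the gas phase, the ranking in the conductor-like model of acetonitrile is the same in 183, reversed in 1 and too close to call in 14; that count includes this pair.

If a further pair from the class is to be judged, the difference in the conductor-like model of acetonitrile can be put equal to the one in the gas phase, a rule that is off by 1.3 kcal/mol or less eight times out of ten; in 183 of the 198 ranked pairs the lower member stays the same; for a single reaction energy the median shift is 10.4 kcal/mol, two times the difference's 0.6 kcal/mol or more; the 1.3 kcal/mol reflects how the differences scatter, not how accurate the continuum model is.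

In this pair the difference changes by 0.6 kcal/mol, within the rule's 1.3 kcal/mol; and the cyclopentyl member keeps the lower reaction energy from the gas phase to the conductor-like model of acetonitrile.

How often such an estimate holds was counted on some computed cases of the class; for further cases it may hold less often.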